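A: Start with the drawing, `C=[C:7]([O:3]C)/[C:2](N)=[C:6](\C)N`. C7 carries the methoxy oxygen O3 and a terminal methylene group. Its neighbour C2 bears an amino group. C6, next along the chain, bears a second amino group and a methyl group.

B: And the product, `C=[C:7]=[C:2](N)[C@:6](C)(N)[O:3]C`?

A: There O3 sits on C6, which has four single bonds: to C2, to the methyl group, to the amino nitrogen and to O3. C6-O3 forms and C7-O3 breaks. C2-C6 drops to a single bond, and C7-C2 rises to a double bond, so C7 becomes the middle carbon of an allene. The reacting atoms O3, C7, C2 and C6 form a ring of four atoms at the transition state.

B: What would one make of that from the structures alone?

A: The forecaster pictured O3 bridging the three carbons while positive charge would spread over C2 and C6, but it was mistaken about C2: in an allyl-type cation the charge spreads over the end carbons, here C7 and C6, not the middle one. From its mistaken premise it reasoned that both amino groups could support that charge, so the oxygen should come away from C7 while its new bond to C6 would still be long. The forecaster expected a single passage without any intermediate. It thought the product would lie above the reactant, which should push the transition state toward the product side. The forecaster argued that charge separation without a solvent would be costly, and it expected the barrier to reflect that.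

B: Then let us walk the path. Conventions please.

A: For the energies, barriers are counted from the minimum at the reactant end of the path; unless something else is named they are given in electronic energy, in the gas phase, at B3LYP-D3(BJ)/def2-SVP. For the bonds, by bond order is meant the Wiberg bond order in the IAO basis, by charge the IAO charge.

B: Where do the two bonds to oxygen stand at the start of the stretch?

A: In the calculation, at 2% of the stretch of the path in which the bonds change the electronic energy at B3LYP-D3(BJ)/def2-SVP in the gas phase is 32.7 kcal/mol above the minimum at the reactant end of the path, with C6-O3 at 2.36 Å (bond order 0.04), C7-O3 at 1.49 Å (0.90).

B: Next I want the top of the climb.

A: The saddle point stands for a barrier of 63.4 kcal/mol in electronic energy above the minimum at the reactant end of the path at B3LYP-D3(BJ)/def2-SVP in the gas phase. A single-point check on the same geometry yields a barrier of 65.5 kcal/mol in electronic energy above the minimum at the reactant end of the path at ωB97M-V/def2-TZVP//B3LYP-D3(BJ)/def2-SVP in the gas phase.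

B: How does that sit against the blind number?

A: On the height, the blind forecast of 38.0 kcal/mol for the barrier in electronic energy above the minimum at the reactant end of the path at B3LYP-D3(BJ)/def2-SVP in the gas phase lies 25.4 kcal/mol under the calculated value.

B: And where on the path is that saddle point?

A: By the computed bond changes, the transition state lies at 42% of the stretch of the path in which the bonds change. The blind forecast that the transition state would be late does not hold: judged by how far the bond changes have come, the transition state is central.

B: Look at the same two oxygen contacts on the product side of the summit.

A: Past the top, at 76% of the stretch of the path in which the bonds change the electronic energy at B3LYP-D3(BJ)/def2-SVP in the gas phase is 46.1 kcal/mol above the minimum at the reactant end of the path, with C6-O3 at 1.78 Å (bond order 0.62), C7-O3 at 2.37 Å (0.06).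

B: Which of the two bonds moves when?

A: Each has its own midpoint: C7-O3 reaches half of its change at 34% of the stretch of the path in which the bonds change, whereas C6-O3 reaches half of its change at 57% of that stretch. Turning to the sequence: the blind forecast that C7-O3 would change before C6-O3 along the path holds: along the path C6-O3 lags behind C7-O3.

B: Is there any resting place between the two ends?

A: As to the shape of the profile, the forecast that the path would run in one stage holds: the path runs in one stage.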